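Question: which bonds are made and broken in `O=[C:7]([CH:8]=[N+:4]=[N-:1])[CH2:9]CF>>[N:1]#[N:4].O=[C:7]=[CH:8][CH2:9]CF`, and what sits at the reacting atoms? The step drawn here, read from left to right, is a Wolff rearrangement. The bond to be made is C9-C8, and the bonds to be broken are C9-C7 and C8-N4; C9 passes from C7 to C8. The reactant is a diazo ketone: C7 is the carbonyl carbon, joined to the oxygen, to C8 and to C9. C8 carries one hydrogen and the diazo group, in which N4 bears the positive formal charge and the terminal N1 the negative one. C9 is a methylene carbon whose other neighbour is a second methylene carbon bearing the fluorine. N4 and N1 leave as dinitrogen, and N4-N1 becomes a triple bond. C7-C8 rises to a double bond. The second product is a ketene whose C8 bears the fluoroethyl chain through C9. One level serves throughout, B3LYP-D3(BJ)/def2-SVP, and the energies are electronic; each barrier stands above the reactant at its lowest located minimum; no structure was relaxed in a solvent model: each such model acts on the gas-phase geometries as they are. In a conductor-like polarizable continuum model of acetonitrile this step's barrier is 43.8 kcal/mol; in the SMD (solvation model based on density) continuum model of acetonitrile it is 44.4 kcal/mol, and the shift is +0.6 kcal/mol. With 110 steps of this class counted, the median of the shifts is +0.6 kcal/mol, and +0.3 kcal/mol to +0.8 kcal/mol is the span of eight in ten; this step is one of the counted; it lies within that span. Should a further step of the class come up, add 0.6 kcal/mol to its barrier in the conductor-like model of acetonitrile to estimate the one in the SMD model of acetonitrile, the margin being 0.3 kcal/mol, the farthest that the span runs from its median; what the margin covers is the shift's spread among the counted steps, not a model's error. For the step at hand, 43.8 kcal/mol plus 0.6 kcal/mol gives 44.4 kcal/mol, the very value computed in the SMD model of acetonitrile, to the tenth; with nothing added the gap would be 0.6 kcal/mol. On the same geometries the more reliable ωB97M-V/def2-TZVP puts this step's gas-phase barrier 11.4 kcal/mol lower than B3LYP-D3(BJ)/def2-SVP does.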